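The groups at the reacting atoms can be read off the reaction as drawn: `C[N+:5](=[CH2:7])[N-:8]C(=O)C(F)(F)F.CC(=O)[C:1](C)=[CH2:4]>>CC(=O)[C@@:1]1(C)[N:8](C(=O)C(F)(F)F)[N:5](C)[CH2:7][CH2:4]1`. The step drawn here, read from left to right, is a 1,3-dipolar cycloaddition of an azomethine imine to an alkene. In the dipole, the central atom N5 carries a methyl group and the positive formal charge, and it is double-bonded to the methylene carbon C7, which has nothing on it beyond its two hydrogens. The terminal atom N8 carries the negative formal charge and a trifluoroacetyl group, attached through its carbonyl carbon. The alkene is a ketone with a terminal double bond: C4 is an unsubstituted methylene end, while C1 carries a methyl group and an acetyl group, whose carbonyl carbon is bonded directly to C1. The two molecules are joined end to end, C7 to C4 and N8 to C1. Two bonds form, C7-C4 and N8-C1. C7-N5 drops to a single bond, and C4-C1 drops to a single bond. The product has a new five-membered ring of N8, N5, C7, C4 and C1 and no formal charges; C1 is now a quaternary carbon, drawn with one configuration, bearing N8, C4, the methyl group and the acetyl group. The transition state treated here is the exo form, with acetyl as the reference group on the alkene, and it is s-cis: the oxygen of that carbonyl group stands on the same side of its bond to C1 as the double bond C4-C1. Gas phase, electronic energies, barriers from the separated molecules; the geometries come from B3LYP-D3(BJ)/def2-SVP. This step's barrier reads 16.6 kcal/mol at B3LYP/def2-SVP and 5.2 kcal/mol at B3LYP-D3(BJ)/def2-SVP, a move by -11.4 kcal/mol. Of its class 97 steps are computed alike: for them that move has a median of -9.5 kcal/mol, and eight of ten lie between -10.3 kcal/mol and -8.2 kcal/mol: this step lies under the lower end of that span. What carries over to a next step computed alike is the barrier at B3LYP/def2-SVP plus the class's median, with an allowance of 1.3 kcal/mol, as an estimate of the barrier at B3LYP-D3(BJ)/def2-SVP: in the class itself that held for eight of ten or more of the steps. For this step the sum of 16.6 kcal/mol and the median is 7.1 kcal/mol; the barrier at B3LYP-D3(BJ)/def2-SVP is 5.2 kcal/mol, 1.9 kcal/mol away, outside the allowance; without the median the distance is 11.4 kcal/mol. This step does not belong to the 97 steps counted. B3LYP-D3(BJ)/def2-SVP puts this step's barrier too low: on the same geometries ωB97M-V/def2-TZVP gives 12.7 kcal/mol.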